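`C=CC[N+:6](=[CH2:7])[O-:3].C[Se][CH:1]=[CH2:8]`

I start with the ring. Five atoms take part: C7, N6 and O3 from one molecule, C1 and C8 from the other. To name them, partner A is `C=CC[N+:6](=[CH2:7])[O-:3]`, which bears O3, N6 and C7, and partner B is `[CH2:8]=[CH:1][Se]C`, which bears C1 and C8. The whole reaction is `C=CC[N+:6](=[CH2:7])[O-:3].C[Se][CH:1]=[CH2:8]>>C=CC[N:6]1[CH2:7][C@H:1]([Se]C)[CH2:8][O:3]1`.

I read the drawn bonds. C7-C1 forms. O3-C8 forms. That closes the ring, so the product is a five-membered heterocycle. C7-N6 drops to a single bond. C1-C8 drops to a single bond. Good, the bookkeeping is done.

Now the groups. N6 carries a formal positive charge and an allyl group. O3 carries the formal negative charge. C7 is a plain methylene end. On partner B, C1 bears the methylselanyl group and C8 is the free methylene end. In the product the selenium sits on the carbon next to C7, and O3 is joined to C8.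

My questions. How close have the two pairs of atoms come at the saddle point? Which of the two new bonds has come further? Where between the two ends does the saddle point lie? How high is the climb?

Distances come up now. The optimised endo structure has lengths of 2.18 Å for C7-C1 and 2.08 Å for O3-C8 at the transition state. For scale I look at the other end, where I find C7-C1 measuring 1.55 Å at the product end of the path and O3-C8 measuring 1.43 Å.

Lengths of unlike bonds are hard to weigh against each other. I turn to bond orders. One note on terms: charges are IAO charges and bond orders are Wiberg bond orders in the IAO basis, at B3LYP-D3(BJ)/def2-SVP. By that count the bond order of C7-C1 at the transition state, 0.39, and that of O3-C8, 0.38, are about the same. As for progress, C7-C1 and O3-C8 are about equally far along at the transition state. Next, on average the two forming bonds stand at 39% of their change in bond order at the transition state. On position, the saddle point is early. And the path has a single stage.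

Does charge move between the molecules? The computed answer is that partner A has given up 0.04 e of charge at the transition state.

Now the height. The convention comes before any energy: barriers are counted from the complex of the two partners; unless something else is named they are given in electronic energy, in the gas phase, at ωB97M-V/def2-TZVP//B3LYP-D3(BJ)/def2-SVP. The calculation gives a barrier of 14.0 kcal/mol in electronic energy above the complex of the two partners at ωB97M-V/def2-TZVP//B3LYP-D3(BJ)/def2-SVP in the gas phase. Where does the step end? I find a reaction energy in electronic energy between the minima at the two ends of the path at ωB97M-V/def2-TZVP//B3LYP-D3(BJ)/def2-SVP in the gas phase that comes to -31.1 kcal/mol.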